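The reactant `N[CH2:9][NH:8][CH3:7]` is an open-chain, uncharged secondary amine: N8 bears one hydrogen, a methyl group whose carbon is C7, and a methylene carbon, C9, which carries a primary amino group. The step as drawn is `N[CH2:9][NH:8][CH3:7]>>N[CH-:9][NH+:8]=[CH2:7].[H][H]`. In this step, as in every member of its class, a hydrogen-hydrogen bond forms, two carbon-hydrogen bonds break and a carbon-nitrogen single bond becomes a double bond; the members are steps that start from one molecule, all from two public data sets and recomputed here. The class takes in which changing bonds share an atom and leaves out all else in a structure; in size the members go up to 7 non-hydrogen atoms.

The two reacting carbons flank N8, and the amino group stands on C9, beside the reacting atoms and outside the changing bonds. C9 carries two hydrogens, one of them H9; C7 carries three, one of them H7. The hydrogens that depart thus stand on different carbons, one on either side of N8. C9-H9 breaks and C7-H7 breaks, and the new H9-H7 bond gives the hydrogen molecule `[H][H]`. At the saddle point, C9, N8, C7, H7 and H9 form a ring of five atoms. In the second product, `N[CH-:9][NH+:8]=[CH2:7]`, C7-N8 rises to a double bond, and C7 is now a methylene end. N8 now bears one hydrogen and a positive formal charge, while C9 bears one hydrogen, the amino group and a negative formal charge.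

Geometries from B3LYP-D3(BJ)/def2-SVP; on them electronic energies in the gas phase, barriers from the minimum at the reactant end of the path. From M06-2X/def2-TZVP to ωB97M-V/def2-TZVP this step's barrier goes from 75.1 kcal/mol to 75.4 kcal/mol: by +0.3 kcal/mol. In its class, 49 steps computed alike, the same change comes to +0.1 kcal/mol in the median and to between -0.5 kcal/mol and +0.5 kcal/mol in eight of ten: this step lies inside that span. A small median move, +0.1 kcal/mol: the allowance is what to mind; take the barrier at M06-2X/def2-TZVP of a next step computed alike and add the median of its class; the barrier at ωB97M-V/def2-TZVP should lie within 0.6 kcal/mol of that: in the class itself that held for eight of ten or more of the steps. With nothing added this step's barriers at M06-2X/def2-TZVP and at ωB97M-V/def2-TZVP lie 0.3 kcal/mol apart; with the median added the sum reads 75.2 kcal/mol and misses by 0.2 kcal/mol: within the allowance. This step is itself among the 49 steps counted.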